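Here is a case with one pair of starting structures and two ways forward: `C/[N:2]=[N+:3](\C)[N-:9]c1cccc(F)c1` and `Br[C:4]#[CH:1]`. Look at the nitrogen chain. N2 carries a methyl group, N3 in the middle carries another methyl group and the formal positive charge, and N9 carries the fluorophenyl ring and the formal negative charge. Now look at the partner. C4 and C1 are joined by a triple bond, with bromine on C4 and hydrogen on C1.

What can these two do? Each end of the nitrogen chain can bond to one carbon of the triple bond, and a ring of five atoms closes. You have two ways of pairing the ends, and that is the whole fork. On path 1, N2-C1 and N9-C4 are the new bonds: `C/[N:2]=[N+:3](\C)[N-:9]c1cccc(F)c1.Br[C:4]#[CH:1]>>C[N:2]1[N:3](C)[N:9](c2cccc(F)c2)[C:4](Br)=[CH:1]1`. On path 2, N2-C4 and N9-C1 are the new bonds: `C/[N:2]=[N+:3](\C)[N-:9]c1cccc(F)c1.Br[C:4]#[CH:1]>>C[N:2]1[N:3](C)[N:9](c2cccc(F)c2)[CH:1]=[C:4]1Br`. On both paths N2-N3 drops to a single bond, and in both products C1 and C4 are joined by a double bond. The difference lies in the position of the bromine: its carbon ends up bonded to N9 on path 1 and to N2 on path 2.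

Three questions are open, then. How far has each new bond come at each transition state? How high is each barrier? And can you tell the two paths apart at all?

Begin with path 1, where N2, N3, N9, C1 and C4 form a ring of five atoms at the transition state. How long are the two new bonds there? In the optimised structure, N2-C1 at the transition state of path 1, 2.03 Å, is shorter than N9-C4, 2.34 Å. To see how far each has come, you turn to bond orders, and the bond orders are of Wiberg's kind, in the IAO basis, at B3LYP-D3(BJ)/def2-SVP. On this path, N2-C1 stands at 34% of its change in bond order at the transition state of path 1, and N9-C4 stands at 24% of its change in bond order.

Now turn to path 2, where the pairing is swapped and the reacting atoms again form a ring of five atoms. What do the lengths look like here? The computed structure tells you that N9-C1 at the transition state of path 2, 2.22 Å, is longer than N2-C4, 2.11 Å. As for progress, N2-C4 stands at 32% of its change in bond order at the transition state of path 2, and N9-C1 stands at 29% of its change in bond order.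

How high are these two saddle points? Energies are given in electronic energy at ωB97M-V/def2-TZVP//B3LYP-D3(BJ)/def2-SVP in the gas phase, unless something else is named, and a barrier is counted from the separated molecules. For this pair of paths, the barrier in electronic energy above the separated molecules at ωB97M-V/def2-TZVP//B3LYP-D3(BJ)/def2-SVP in the gas phase on path 1, 15.2 kcal/mol, and that on path 2, 14.9 kcal/mol, are about the same. Stated as a gap, the barrier in electronic energy above the separated molecules at ωB97M-V/def2-TZVP//B3LYP-D3(BJ)/def2-SVP in the gas phase of path 2 and that of path 1 lie 0.3 kcal/mol apart, which counts as about the same. Can you name a path from a gap like that? Path 2 and path 1 lie too close to name a winner.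

What can the transition states themselves tell you? Where do they stand on the way from the starting molecules to the ring? The transition state is early in both paths. And what of the balance between the two new bonds? Here, N2-C4 and N9-C1 are about equally far along at the transition state of path 2.

What about the far end of each path, the two rings with their different bromine positions? The reaction energy in electronic energy between the separate, relaxed molecules of the two sides at ωB97M-V/def2-TZVP//B3LYP-D3(BJ)/def2-SVP in the gas phase on path 1, -60.4 kcal/mol, is higher than that on path 2, -62.3 kcal/mol. Now set another pair of barriers beside those you have seen: the barrier in electronic energy above the separated molecules at B3LYP-D3(BJ)/def2-SVP in the gas phase on path 1, 11.0 kcal/mol, and that on path 2, 11.2 kcal/mol, are about the same.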